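What has to be broken and what has to be made in `c1ccc(-[c:7]2[n:5][n:4][n:3](C3CC3)[n:8]2)cc1>>c1ccc([C:7]#[N+:8][N-:3]C2CC2)cc1.[N:5]#[N:4]`? As drawn, from left to right, this step is a loss of dinitrogen from a 2,5-disubstituted tetrazole to a nitrile imine. Two bonds break, C7-N5 and N3-N4, and both lie in the ring. No bond forms between atoms that are apart in the reactant. The new triple bonds lie on two links already present, C7-N8 and N4-N5, each drawn as a triple bond on the product side.

What does the reactant hold at these atoms? `c1ccc(-[c:7]2[n:5][n:4][n:3](C3CC3)[n:8]2)cc1` has a five-membered ring of one carbon and four nitrogens, running C7, N5, N4, N3, N8 and back to C7. C7 bears a phenyl group and has N5 and N8 as its ring neighbours. N3 bears a cyclopropyl group and has N4 and N8 as its ring neighbours. N8 stands between C7 and N3 and carries no substituent. N4 and N5 are bonded to one another and carry none either.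

Which atoms end up where? Cutting the ring at C7-N5 and N3-N4 divides it into two fragments. One holds N4 and N5, and it is dinitrogen, `N#N`. The other holds C7, N8 and N3 as an open chain, `C(#[N+][N-]C1CC1)c1ccccc1`.

What does each end of that chain bear? C7 is triply bonded to N8, which carries the formal positive charge. N3 carries the formal negative charge and stays attached to N8. The phenyl group and the cyclopropyl group stand unchanged on both sides.

Counted from the minimum at the reactant end of the path: electronic energies, gas phase, geometries from B3LYP-D3(BJ)/def2-SVP throughout. The barrier of this step: 43.3 kcal/mol at B3LYP-D3(BJ)/def2-SVP; 51.4 kcal/mol at ωB97M-V/def2-TZVP; the move, +8.1 kcal/mol. The 59 steps of its class computed alike show +7.6 kcal/mol in the median for that change, eight of ten between +7.3 kcal/mol and +8.0 kcal/mol: this step lies over the upper end of that span. The barrier at B3LYP-D3(BJ)/def2-SVP with the class's median added came within 0.4 kcal/mol of the barrier at ωB97M-V/def2-TZVP in eight of ten or more of these steps: allow for as much on a next step of the class. For this step the sum is 50.9 kcal/mol and the barrier at ωB97M-V/def2-TZVP 51.4 kcal/mol: 0.5 kcal/mol apart, outside the allowance; taken as it is, the barrier at B3LYP-D3(BJ)/def2-SVP misses that at ωB97M-V/def2-TZVP by 8.1 kcal/mol; this step is itself among the 59 steps counted.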